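A: Begin with what the forecaster could see. It had the reactant `[H]/N=[C:9](/C)[C:4](=C)[C:3](C)=[O:1]`, the product `[H]/N=[C:9](/C)[O:1][C:3](C)=[C:4]=C`, the list of bonds that change, the level and the medium. It saw no energy, no length and no bond order from the calculation.

B: And what do the drawings alone tell anyone?

A: C9 bears the imine nitrogen and a methyl group. In the reactant it is bonded to C4, the alkene carbon next to the carbonyl carbon C3. In the product it is bonded to O1. C4-C9 breaks and C9-O1 forms. C3-O1 drops to a single bond, and C3-C4 rises to a double bond. C4 then carries two double bonds, one to C3 and one to the terminal methylene carbon.

B: Which atoms take part in the ring?

A: C4, C3, O1 and C9. The reacting atoms form a ring of four atoms at the transition state.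

B: How did the forecaster get from there to a barrier?

A: The forecaster reasoned that a plain shift of this kind across so small a ring would be electronically unfavourable. It thought that the oxygen could attack the imidoyl carbon in the manner of an addition to the carbon-nitrogen double bond, which should ease the cost. The forecaster argued that the small ring, the lost conjugation between imine and enone, and the cumulated double bonds of the product would push the barrier up again.

B: And the geometry?

A: The forecaster expected both changing bonds to be stretched beyond their normal values to a like degree. It reasoned that the carbon-oxygen contact should be the shorter of the two, since that bond would be shorter in its final state. The forecaster judged that with like stretching of both bonds the transition state would be central.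

B: Then to the optimised structures. What does the carbon-carbon bond do?

A: The starting point has C4-C9 at 1.51 Å at the reactant end of the path. The saddle point shows C4-C9 at 2.03 Å at the transition state. On that distance, the forecast of 2.05 Å for C4-C9 is 0.02 Å longer than the calculated value and counts as a hit.

B: And the new bond to oxygen?

A: In the same structure the calculation finds C9-O1 at 1.74 Å. The forecast of 1.88 Å for C9-O1 is 0.14 Å longer than the calculated value and counts as a hit. For reference, the finished bond has C9-O1 at 1.38 Å at the product end of the path.

B: Lengths are one measure. How far have the bonds come electronically?

A: A convention is needed here: by bond order is meant the Wiberg bond order in the IAO basis, by charge the IAO charge, at B3LYP-D3(BJ)/def2-SVP. By that measure C9-O1 has covered 52% of the way to its product bond order at the transition state, and C4-C9 has covered 60% of the way to its product bond order. The two bonds of the backbone stand at a C3-C4 bond order of 1.36 and a C3-O1 bond order of 1.37.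

B: What of the mean?

A: On average the two forming and breaking bonds stand at 56% of their change in bond order. As to where the saddle point lies along the path, the blind forecast that the transition state would be central holds: this is a central transition state.

B: Does anything show up on the migrating carbon?

A: Its charge is 0.19 e on C9 at the reactant end of the path and then 0.32 e on C9 at the transition state. The carbon it leaves has -0.07 e on C4 at the reactant end of the path and -0.19 e on C4 at the transition state.

B: Are there stops on the way?

A: The path runs in one stage.

B: Now the energies. How are they counted?

A: The convention is this: unless something else is named, an energy here is an electronic energy at M06-2X/def2-TZVP on geometries from B3LYP-D3(BJ)/def2-SVP in the gas phase, and a barrier is counted from the minimum at the reactant end of the path. The product side comes out with a 24.0 kcal/mol reaction energy in electronic energy between the minima at the two ends of the path at M06-2X/def2-TZVP//B3LYP-D3(BJ)/def2-SVP in the gas phase.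

B: And how high is the climb?

A: The computed path has a 72.7 kcal/mol barrier in electronic energy above the minimum at the reactant end of the path at M06-2X/def2-TZVP//B3LYP-D3(BJ)/def2-SVP in the gas phase. For this height, the blind forecast of 38.0 kcal/mol for the barrier in electronic energy above the minimum at the reactant end of the path at M06-2X/def2-TZVP//B3LYP-D3(BJ)/def2-SVP in the gas phase lies 34.7 kcal/mol under the calculated value.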